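`c1csc([C:8]#[N+:9][O-:2])c1.c1csc([CH:4]=[CH2:6])n1`

We have two bonds to make on this board, C8-C4 and O2-C6, in the reaction `c1csc([C:8]#[N+:9][O-:2])c1.c1csc([CH:4]=[CH2:6])n1>>c1csc([C:8]2=[N:9][O:2][CH2:6][C@H:4]2c2nccs2)c1`. As drawn, from left to right, this step is a 1,3-dipolar cycloaddition of a nitrile oxide to an alkene. Let us read the drawing slowly. In one molecule, C8, N9 and O2 form a chain, with a formal plus on N9 and a formal minus on O2, and C8 carries a ring with one sulfur. In the other molecule, C4 and C6 share a double bond; C4 carries a ring with sulfur and nitrogen, and C6 is a methylene end. Each end of the chain meets one end of that double bond: C8 takes C4, and O2 takes C6. What about breaking? Nothing has to break outright. C4-C6 drops to a single bond, and C8-N9 is drawn triple among the reactants and double in the product. The formal charges on N9 and O2 are gone in the product.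

Now to the calculation. We take the saddle point and the minima on both sides as optimised at B3LYP-D3(BJ)/def2-SVP. At the saddle point the reacting atoms form a ring of five atoms. Every other level we write up here is a single point on those structures, with nothing reoptimised. So three questions go on the board. How high does the saddle point stand above the separated molecules? How much energy separates the two sides of the drawing? And how far do these two numbers differ from one level to another?

The setting, unless another is named: electronic energy, B3LYP-D3(BJ)/def2-SVP, the gas phase, with a barrier measured from the separated molecules. The calculation gives a barrier of 7.2 kcal/mol at B3LYP-D3(BJ)/def2-SVP in the gas phase, in electronic energy, above the separated molecules. Those structures also carry a -41.1 kcal/mol reaction energy at B3LYP-D3(BJ)/def2-SVP in the gas phase, in electronic energy, between the separate, relaxed molecules of the two sides. That is our reference column. We keep the structures exactly as they are and change the level alone.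

What does B3LYP/6-31G(d) make of the same saddle point? We write down a barrier of 17.0 kcal/mol at B3LYP/6-31G(d)//B3LYP-D3(BJ)/def2-SVP in the gas phase, in electronic energy, above the separated molecules. The two sides of the drawing now stand at a -36.4 kcal/mol reaction energy at B3LYP/6-31G(d)//B3LYP-D3(BJ)/def2-SVP in the gas phase, in electronic energy, between the separate, relaxed molecules of the two sides. From B3LYP-D3(BJ)/def2-SVP to B3LYP/6-31G(d)//B3LYP-D3(BJ)/def2-SVP the barrier, counted from the separated molecules, rises by 9.8 kcal/mol; both barriers are in electronic energy in the gas phase.

The next column belongs to PBE0-D3(BJ)/def2-TZVP. What does this level give for the same two numbers? On the board goes a barrier of 9.8 kcal/mol at PBE0-D3(BJ)/def2-TZVP//B3LYP-D3(BJ)/def2-SVP in the gas phase, in electronic energy, above the separated molecules. Beside it we put a -45.1 kcal/mol reaction energy at PBE0-D3(BJ)/def2-TZVP//B3LYP-D3(BJ)/def2-SVP in the gas phase, in electronic energy, between the separate, relaxed molecules of the two sides. From B3LYP-D3(BJ)/def2-SVP to PBE0-D3(BJ)/def2-TZVP//B3LYP-D3(BJ)/def2-SVP the barrier, counted from the separated molecules, rises by 2.6 kcal/mol; both barriers are in electronic energy in the gas phase.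

That leaves M06-2X/6-311+G(d,p) and the same two questions. Here the saddle point carries a barrier of 11.8 kcal/mol at M06-2X/6-311+G(d,p)//B3LYP-D3(BJ)/def2-SVP in the gas phase, in electronic energy, above the separated molecules. The step as a whole comes to a -47.4 kcal/mol reaction energy at M06-2X/6-311+G(d,p)//B3LYP-D3(BJ)/def2-SVP in the gas phase, in electronic energy, between the separate, relaxed molecules of the two sides. From B3LYP-D3(BJ)/def2-SVP to M06-2X/6-311+G(d,p)//B3LYP-D3(BJ)/def2-SVP the barrier, counted from the separated molecules, rises by 4.6 kcal/mol; both barriers are in electronic energy in the gas phase.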